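The reactant `COC(=O)[C:6]1=[C:1](c2ccccc2F)[N:7](C)[C:4](=[O:2])[C:8]1=[O:5]` has a five-membered ring. In it N7 carries a methyl group, C6 the ester group and C1 the aryl group, while C4 and C8 are the two ring carbonyl carbons. The one structural change stands on C1, where the 2-fluorophenyl group gives way to the pentafluorophenyl group of `COC(=O)C1=C(c2c(F)c(F)c(F)c(F)c2F)N(C)C(=O)C1=O`. The step, drawn here for the 2-fluorophenyl member, is `COC(=O)[C:6]1=[C:1](c2ccccc2F)[N:7](C)[C:4](=[O:2])[C:8]1=[O:5]>>COC(=O)[C:6](/[C:1](c1ccccc1F)=[N:7]/C)=[C:8]=[O:5].[C-:4]#[O+:2]`. N7-C4 and C4-C8 break, and C4 leaves with O2 as carbon monoxide. N7-C1 and C6-C8 rise to double bonds, C4-O2 rises to a triple bond and C6-C1 drops to a single bond. The aryl group therefore sits on an atom that breaks no bond but has both its ring bonds changing order.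

The forecaster reasoned that the pentafluorophenyl group would pull electron density through C1 and C6 toward the outer ring. It thought the nitrogen lone pair would then be partly committed to the C1 side in the reactant. The amide bond N7-C4 should then be weakened, and breaking it should cost less. The forecaster expected the single ortho fluorine to leave that bond at full strength. The forecaster concluded that the pentafluorophenyl member would have the lower barrier, and that a definite gap would separate the two.

The level is ωB97M-V/def2-TZVP//B3LYP-D3(BJ)/def2-SVP in the gas phase and the energies are given in electronic energy, unless something else is named; a barrier is counted from the reactant at its lowest located minimum. On the direction of the effect, the blind forecast that the pentafluorophenyl member would have the lower barrier holds: the barrier in electronic energy above the reactant at its lowest located minimum at ωB97M-V/def2-TZVP//B3LYP-D3(BJ)/def2-SVP in the gas phase for the pentafluorophenyl member, 41.0 kcal/mol, is lower than that for the 2-fluorophenyl member, 42.7 kcal/mol. In the calculation, the barrier in electronic energy above the reactant at its lowest located minimum at ωB97M-V/def2-TZVP//B3LYP-D3(BJ)/def2-SVP in the gas phase of the pentafluorophenyl member lies 1.7 kcal/mol below that of the 2-fluorophenyl member. The blind forecast of 1.5 kcal/mol for the gap by which the pentafluorophenyl member would lie below the other, both barriers taken in electronic energy above the reactant at its lowest located minimum at ωB97M-V/def2-TZVP//B3LYP-D3(BJ)/def2-SVP in the gas phase, came out 0.2 kcal/mol too small, which counts as a hit.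

N7 is bonded directly to C1. The bonds to inspect are N7-C4, then C4-C8. The optimised structures show N7-C4 at 2.10 Å and C4-C8 at 2.27 Å at the transition state of the 2-fluorophenyl member and N7-C4 at 2.10 Å and C4-C8 at 2.24 Å at the transition state of the pentafluorophenyl member. Bond orders are Wiberg bond orders in the IAO basis, at B3LYP-D3(BJ)/def2-SVP. Across the pair, the two members are about the same in the N7-C4 distance, the mean share of their change in bond order that the two breaking bonds have made and the synchronicity, all at the transition state. As for the position on the path, the transition state is late in both members.

The products are `C/N=C(/C(=C=O)C(=O)OC)c1ccccc1F` and `C/N=C(/C(=C=O)C(=O)OC)c1c(F)c(F)c(F)c(F)c1F`, each beside carbon monoxide. For these end points, the reaction energy in electronic energy between the separate, relaxed molecules of the two sides at ωB97M-V/def2-TZVP//B3LYP-D3(BJ)/def2-SVP in the gas phase for the 2-fluorophenyl member, 28.4 kcal/mol, is higher than that for the pentafluorophenyl member, 26.2 kcal/mol. For comparison, the barrier in electronic energy above the reactant at its lowest located minimum at B3LYP-D3(BJ)/def2-SVP in the gas phase for the 2-fluorophenyl member, 45.4 kcal/mol, is higher than that for the pentafluorophenyl member, 43.8 kcal/mol.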